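The step `N#CC[N:4]=[N+:5]=[N-:7].CC(=O)c1ccc([C:8]#[CH:2])cc1>>CC(=O)c1ccc(-[c:8]2[n:4](CC#N)[n:5][n:7][cH:2]2)cc1` has to make two bonds, N4-C8 and N7-C2, and breaks none outright. The step drawn here, read from left to right, is a 1,3-dipolar cycloaddition of an azide to an alkyne. Three other bonds stay in place while their drawing changes: C8-C2 is a triple bond in `[CH:2]#[C:8]c1ccc(C(C)=O)cc1` and a ring bond in `CC(=O)c1ccc(-[c:8]2[cH:2][n:7][n:5][n:4]2CC#N)cc1`, and N4-N5 and N5-N7 are drawn double in `N#CC[N:4]=[N+:5]=[N-:7]` and are aromatic ring bonds in the product. The product carries a five-membered ring of three nitrogen atoms and two carbon atoms. Reading the labels round that ring, N4 keeps the cyanomethyl group and is bonded to C8, which keeps the acetyl-substituted benzene ring, while N7, the terminal nitrogen of the azide, is bonded to C2, which keeps its hydrogen. The saddle point and the minima on both sides were optimised at B3LYP-D3(BJ)/def2-SVP in the gas phase, and every other level below is a single point on those structures. How high does the saddle point lie? How much energy does the whole step release? And how far do those two numbers differ from one level of theory to another?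

Unless something else is named, barriers are counted from the separated molecules and given in electronic energy, in the gas phase, at B3LYP-D3(BJ)/def2-SVP. The optimised structures come with a barrier of 11.3 kcal/mol at B3LYP-D3(BJ)/def2-SVP in the gas phase, in electronic energy, above the separated molecules. The whole step comes to a reaction energy of -73.6 kcal/mol at B3LYP-D3(BJ)/def2-SVP in the gas phase, in electronic energy, between the separate, relaxed molecules of the two sides.

The first single point keeps the basis set of the optimisation and changes the functional, yielding a barrier of 11.2 kcal/mol at PBE0-D3(BJ)/def2-SVP//B3LYP-D3(BJ)/def2-SVP in the gas phase, in electronic energy, above the separated molecules. For the whole step it has a reaction energy of -82.8 kcal/mol at PBE0-D3(BJ)/def2-SVP//B3LYP-D3(BJ)/def2-SVP in the gas phase, in electronic energy, between the separate, relaxed molecules of the two sides. Set against B3LYP-D3(BJ)/def2-SVP, PBE0-D3(BJ)/def2-SVP//B3LYP-D3(BJ)/def2-SVP moves the barrier, counted from the separated molecules, by 0.1 kcal/mol: the two values count as about the same; both barriers are in electronic energy in the gas phase.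

A third functional on that basis set brings a barrier of 15.2 kcal/mol at ωB97X-D/def2-SVP//B3LYP-D3(BJ)/def2-SVP in the gas phase, in electronic energy, above the separated molecules. Its figure for the whole step is a reaction energy of -80.5 kcal/mol at ωB97X-D/def2-SVP//B3LYP-D3(BJ)/def2-SVP in the gas phase, in electronic energy, between the separate, relaxed molecules of the two sides. Set against B3LYP-D3(BJ)/def2-SVP, ωB97X-D/def2-SVP//B3LYP-D3(BJ)/def2-SVP raises the barrier, counted from the separated molecules, by 3.9 kcal/mol; both barriers are in electronic energy in the gas phase.

Another basis set enters with the next single point, which returns a barrier of 15.5 kcal/mol at M06-2X/6-31G(d)//B3LYP-D3(BJ)/def2-SVP in the gas phase, in electronic energy, above the separated molecules. The whole step stands at a reaction energy of -78.4 kcal/mol at M06-2X/6-31G(d)//B3LYP-D3(BJ)/def2-SVP in the gas phase, in electronic energy, between the separate, relaxed molecules of the two sides. Set against B3LYP-D3(BJ)/def2-SVP, M06-2X/6-31G(d)//B3LYP-D3(BJ)/def2-SVP raises the barrier, counted from the separated molecules, by 4.2 kcal/mol; both barriers are in electronic energy in the gas phase.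

The third functional then returns on a new basis set, which leads to a barrier of 19.2 kcal/mol at ωB97X-D/def2-TZVP//B3LYP-D3(BJ)/def2-SVP in the gas phase, in electronic energy, above the separated molecules. Across the whole step the calculation has a reaction energy of -72.3 kcal/mol at ωB97X-D/def2-TZVP//B3LYP-D3(BJ)/def2-SVP in the gas phase, in electronic energy, between the separate, relaxed molecules of the two sides. Set against B3LYP-D3(BJ)/def2-SVP, ωB97X-D/def2-TZVP//B3LYP-D3(BJ)/def2-SVP raises the barrier, counted from the separated molecules, by 7.9 kcal/mol; both barriers are in electronic energy in the gas phase.

The remaining single point pairs that basis set with yet another functional and comes to a barrier of 17.2 kcal/mol at ωB97M-V/def2-TZVP//B3LYP-D3(BJ)/def2-SVP in the gas phase, in electronic energy, above the separated molecules. From reactants to product it registers a reaction energy of -73.2 kcal/mol at ωB97M-V/def2-TZVP//B3LYP-D3(BJ)/def2-SVP in the gas phase, in electronic energy, between the separate, relaxed molecules of the two sides. Set against B3LYP-D3(BJ)/def2-SVP, ωB97M-V/def2-TZVP//B3LYP-D3(BJ)/def2-SVP raises the barrier, counted from the separated molecules, by 5.9 kcal/mol; both barriers are in electronic energy in the gas phase.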